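Start from the groups. In `C[N+:6](=[CH2:4])[N-:1]C(=O)C(F)(F)F`, C4 is a methylene end, double-bonded to N6, and N6 carries a methyl group and the formal plus charge. N1, the neighbour of N6, carries the formal minus charge and a trifluoroacetyl group, bound through its carbonyl carbon. In `Cl[C:5]#[CH:9]`, C5 carries the chlorine, C9 carries a hydrogen, and C5-C9 is the triple bond. The whole step as drawn: `C[N+:6](=[CH2:4])[N-:1]C(=O)C(F)(F)F.Cl[C:5]#[CH:9]>>C[N:6]1[CH2:4][C:5](Cl)=[CH:9][N:1]1C(=O)C(F)(F)F`. The step drawn here, read from left to right, is a 1,3-dipolar cycloaddition of an azomethine imine to an alkyne. Two bonds form: C4-C5, joining the methylene end to the chlorine-bearing carbon, and N1-C9, joining the acylated nitrogen to the carbon with the hydrogen. C4-N6 drops to a single bond, and C5-C9, triple in the alkyne, is drawn double in the product. The formal charges on N1 and N6 are gone from the drawing. New in `C[N:6]1[CH2:4][C:5](Cl)=[CH:9][N:1]1C(=O)C(F)(F)F` is a five-membered ring closed through the two new bonds: C4 is a ring methylene between N6 and C5, C5 bears the chlorine, and C9 bears its hydrogen next to N1. The geometries come from B3LYP-D3(BJ)/def2-SVP; the barriers, electronic energies in the gas phase, count from the separated molecules. This step's barrier reads 7.5 kcal/mol at B3LYP-D3(BJ)/def2-SVP and 11.5 kcal/mol at B3LYP-D3(BJ)/def2-TZVP, a move by +4.0 kcal/mol. Of its class 54 steps are computed alike: for them that move has a median of +3.3 kcal/mol, and eight of ten lie between +2.9 kcal/mol and +4.3 kcal/mol: this step lies inside that span. What carries over to a next step computed alike is the barrier at B3LYP-D3(BJ)/def2-SVP plus the class's median, with an allowance of 1.0 kcal/mol, as an estimate of the barrier at B3LYP-D3(BJ)/def2-TZVP: of the steps counted, eight of ten or more bear that out. Taken as it is, this step's barrier at B3LYP-D3(BJ)/def2-SVP misses the one at B3LYP-D3(BJ)/def2-TZVP by 4.0 kcal/mol; with the median added it reads 10.8 kcal/mol and misses by 0.7 kcal/mol: within the allowance. This step is itself among the 54 steps counted.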